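`O=c1o[cH:6][cH:2][cH:4][cH:9]1.Cc1ccc([CH:5]=[CH2:7])cc1>>Cc1ccc([C@H:5]2[C@@H:9]3C(=O)O[C@@H:6]([CH:2]=[CH:4]3)[CH2:7]2)cc1`

`O=c1o[cH:6][cH:2][cH:4][cH:9]1.CNC(=O)[CH:5]=[CH2:7]>>CNC(=O)[C@H:5]1[C@@H:9]2C(=O)O[C@@H:6]([CH:2]=[CH:4]2)[CH2:7]1`

Taken from left to right as drawn, the one reaction is a Diels-Alder reaction of a 2-pyrone with an alkene and so is the other.

Same in both: the left-hand side holds the pyrone `O=c1[cH:9][cH:4][cH:2][cH:6]o1` and an alkene as separate molecules, and the right-hand side holds a single molecule. Going round the pyrone ring from the ring oxygen, the atoms are C6, C2, C4, C9 and then the carbonyl carbon. The alkene carbons are C5 and C7, with C7 the methylene end. Two bonds form, C9-C5 and C6-C7. Nothing is gone outright: no pair of atoms bonded on the left-hand side comes apart on the right-hand side. Three double bonds are lost as such: C5-C7, C9-C4 and C2-C6 each drop to a single bond. C4-C2 rises to a double bond. The right-hand side therefore has a six-membered all-carbon ring, spanned by the ring oxygen and carbonyl carbon of the former pyrone.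

The one group that is changed stands on C5. In the 4-methylphenyl member it is the 4-methylphenyl group, joined through a ring carbon; in the methylcarbamoyl member it is the methylcarbamoyl group, joined through its carbonyl carbon. On the left-hand side, C5 is a double-bond carbon carrying the group. On the right-hand side, C5 carries the group, C7 and C9. So on both sides the group sits directly on an atom whose bonds change.

For both members the reaction energy is taken between the separate, relaxed molecules of the two sides, right-hand side less left-hand side; two reaction energies within 1.0 kcal/mol of each other are too close to call; otherwise the more negative one is named as the lower; the four reaction energies are electronic energies, computed at B3LYP-D3(BJ)/def2-SVP; the four numbers rest on the structures optimised in the gas phase. The 4-methylphenyl member has a reaction energy of -23.3 kcal/mol in the gas phase, the methylcarbamoyl member one of -26.5 kcal/mol; the methylcarbamoyl member's reaction energy is the lower of the two, by 3.2 kcal/mol. In a conductor-like polarizable continuum model of acetonitrile, -22.3 kcal/mol is computed as the reaction energy of the 4-methylphenyl member, -25.0 kcal/mol as that of the methylcarbamoyl member; the two differ by 2.7 kcal/mol, with the methylcarbamoyl member the lower. The difference, the methylcarbamoyl member's reaction energy less the 4-methylphenyl member's, is what a formal exchange would cost or give: the methylcarbamoyl member's reaction forwards together with the 4-methylphenyl member's backwards. The shifts from the gas phase to the conductor-like model of acetonitrile are +1.0 kcal/mol (the 4-methylphenyl member) and +1.5 kcal/mol (the methylcarbamoyl member); that takes the difference from -3.2 kcal/mol to -2.7 kcal/mol: a change of 0.5 kcal/mol. The count for this class covers 178 pairs built from 125 reactions: a reaction energy shifts by 1.0 kcal/mol in the median, a difference by 0.4 kcal/mol (sizes only); eight in ten differences change by 0.8 kcal/mol at most; for the 124 pairs that can be ranked in the gas phase, the ranking in the conductor-like model of acetonitrile is the same in 115, reversed in none and too close to call in 9; this pair was itself counted. In the case of one more pair from this class, the difference in the conductor-like model of acetonitrile can be put equal to the one in the gas phase, a rule that is off by 0.8 kcal/mol or less eight times out of ten; the lower member stays the lower in 115 of 124 pairs that can be ranked; for a single reaction energy the median shift is 1.0 kcal/mol, two times the difference's 0.4 kcal/mol or more; the accuracy of the continuum model is not what these counts test. Held against that rule, this pair's difference changes by 0.5 kcal/mol, within the rule's 0.8 kcal/mol; and the methylcarbamoyl member keeps the lower reaction energy from the gas phase to the conductor-like model of acetonitrile.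

How often such an estimate holds was counted on some computed cases of the class; for further cases it may hold less often.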